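Take the step as drawn, `[H]/[N:1]=[N:5]/[CH:3](O)[C:4](=O)OC>>CO[C:4](=O)[NH:1]/[N:5]=[CH:3]/O`: the bond N1-C4 has to be made and the bond C4-C3 has to be broken. The ester carbon C4 leaves C3 and ends up on N1. Two other bonds change in the drawing: C3-N5 rises to a double bond, and N1-N5 drops to a single bond. The methoxy group stays on C4, and the hydroxyl group stays on C3.

As a synthetic chemist I have three plain questions about this shift. How high is the climb for moving C4 across? How much energy comes back at the product end? And how much do those two numbers change from one level of theory to another?

The saddle point and the minima on both sides were optimised once, at B3LYP-D3(BJ)/def2-SVP in the gas phase, and every other level here is a single point on those geometries. At that saddle point the reacting atoms N1, N5, C3 and C4 form a ring of four atoms. The level is B3LYP-D3(BJ)/def2-SVP in the gas phase and the energies are given in electronic energy, unless something else is named; a barrier is counted from the minimum at the reactant end of the path. For the step itself the calculation finds a barrier of 52.4 kcal/mol in electronic energy above the minimum at the reactant end of the path at B3LYP-D3(BJ)/def2-SVP in the gas phase. The two ends of the path are separated by a reaction energy in electronic energy between the minima at the two ends of the path at B3LYP-D3(BJ)/def2-SVP in the gas phase that comes to -27.3 kcal/mol.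

The next single point, with the same basis set and the dispersion term left off, gives a barrier of 52.0 kcal/mol in electronic energy above the minimum at the reactant end of the path at B3LYP/def2-SVP//B3LYP-D3(BJ)/def2-SVP in the gas phase. For the two ends of the path it gives a reaction energy in electronic energy between the minima at the two ends of the path at B3LYP/def2-SVP//B3LYP-D3(BJ)/def2-SVP in the gas phase that comes to -28.0 kcal/mol. At B3LYP-D3(BJ)/def2-SVP, in electronic energy, the D3(BJ) dispersion term moves the barrier, counted from the minimum at the reactant end of the path, by 0.4 kcal/mol, which counts as about the same.

The final single point, a change of both functional and basis set, gives a barrier of 57.6 kcal/mol in electronic energy above the minimum at the reactant end of the path at M06-2X/def2-TZVP//B3LYP-D3(BJ)/def2-SVP in the gas phase. It also gives a reaction energy in electronic energy between the minima at the two ends of the path at M06-2X/def2-TZVP//B3LYP-D3(BJ)/def2-SVP in the gas phase that comes to -22.9 kcal/mol. In electronic energy in the gas phase, the change from B3LYP-D3(BJ)/def2-SVP to M06-2X/def2-TZVP//B3LYP-D3(BJ)/def2-SVP raises the barrier, counted from the minimum at the reactant end of the path, by 5.2 kcal/mol.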